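A forecaster shown `Br[C:2]([CH:9]=[CH2:1])=[CH2:3].c1cc(C[CH:8]=[O:4])co1>>Br[C:2]1=[CH:9][CH2:1][C@H:8](Cc2ccoc2)[O:4][CH2:3]1` would think first of a four-carbon unit meeting a two-atom partner. The bromodiene should supply its two end carbons, C1 and C3, and the aldehyde should offer C8 and O4.

The step drawn here, read from left to right, is a hetero-Diels-Alder reaction of a diene with a heterodienophile.

Partner A is `[CH2:1]=[CH:9][C:2](=[CH2:3])Br`, which bears C1, C2, C3 and C9, and partner B is `[O:4]=[CH:8]Cc1ccoc1`, which bears O4 and C8. Two new bonds form, C1-C8 and C3-O4, and they close a six-membered ring that holds O4. C9-C2 rises to a double bond, while C1-C9, C2-C3 and C8-O4 each drop to a single bond. The bromine stays on C2. The furan ring stays attached through the methylene group on C8.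

How should the two new bonds compare? The forecaster reasoned that the carbonyl group would be polarized, with C8 poor in electrons and O4 rich in them. It reasoned that C1 would be the more nucleophilic terminus as the end remote from the bromine, which is probably mistaken, since π donation from the bromine tends to make C3 the more nucleophilic end. On the forecaster's premise, the C1-C8 bond should be fairly short at the transition state, and the C3-O4 bond should be noticeably longer.

How hard should the climb be? The forecaster judged an unactivated aldehyde and an unactivated diene to be a sluggish pairing with no catalyst or solvent present. It argued that bringing two molecules together would add a large entropic cost to the free energy.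

Where should the transition state sit along the path? Given those two bond lengths and a moderately exergonic reaction, it should sit central.

What kind of path does the calculation trace? The path has a single stage, and its saddle point carries a single imaginary frequency of 554i cm-1.

How long are the two new bonds at that point? The optimised structure has a C1-C8 distance of 2.04 Å at the transition state. The forecast of 2.05 Å for C1-C8 proved 0.01 Å too long, which counts as a hit. The oxygen side of the ring comes with a C3-O4 distance of 2.03 Å. The forecast of 2.40 Å for C3-O4 proved 0.37 Å too long. The path ends with a C1-C8 distance of 1.55 Å at the product end of the path and a C3-O4 distance of 1.42 Å.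

Bond orders are Wiberg bond orders in the IAO basis and charges are IAO charges, at B3LYP-D3(BJ)/def2-SVP.

How far have the bonds travelled at the saddle point? The computed structure has a C1-C8 bond order of 0.47 at the transition state and a C3-O4 bond order of 0.36. C1-C8 stands at 48% of its change in bond order, and C3-O4 stands at 37% of its change in bond order. On average the two forming bonds stand at 42% of their change in bond order, and the structure has a synchronicity of 0.87 at the transition state. The four-carbon unit has a C1-C9 bond order of 1.42 at the transition state, a C9-C2 bond order of 1.39 and a C2-C3 bond order of 1.46. The carbonyl group has a C8-O4 bond order of 1.44. In the motion across the saddle, C1-C8 makes up 62% of the stretching of the two forming bonds in the imaginary mode, and C3-O4 makes up 38% of the stretching of the two forming bonds in the imaginary mode.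

The blind forecast that the transition state would be central holds: the saddle point is central.

What happens to the charge between the partners? Partner A has given up 0.19 e of charge at the transition state, and partner B has taken up 0.19 e of charge at the transition state. Between the frontier orbitals of the two molecules, the gap from the HOMO of partner A to the LUMO of partner B at B3LYP-D3(BJ)/def2-SVP, 5.9 eV, is larger than the gap from the HOMO of partner B to the LUMO of partner A at B3LYP-D3(BJ)/def2-SVP, 5.0 eV.

What remains is the energy of the step. Unless something else is named, barriers are counted from the separated molecules and given in free energy (low modes after Grimme, 1 M), in the gas phase, at ωB97M-V/def2-TZVP//B3LYP-D3(BJ)/def2-SVP.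

The electronic balance at the saddle point comes next. The 26.8 kcal/mol of electronic energy to distort partner A, the 15.6 kcal/mol of electronic energy to distort partner B and the electronic interaction energy of -23.2 kcal/mol between them add up to the barrier of 19.2 kcal/mol in electronic energy above the separated molecules at B3LYP-D3(BJ)/def2-SVP in the gas phase.

Across the whole step, the calculation arrives at a -11.3 kcal/mol reaction energy in free energy (low modes after Grimme, 1 M) between the separate, relaxed molecules of the two sides at ωB97M-V/def2-TZVP//B3LYP-D3(BJ)/def2-SVP in the gas phase.

The climb itself stands as a barrier that comes to 40.3 kcal/mol in free energy (low modes after Grimme, 1 M) above the separated molecules at ωB97M-V/def2-TZVP//B3LYP-D3(BJ)/def2-SVP in the gas phase. The blind forecast of 33.0 kcal/mol for the barrier in free energy (low modes after Grimme, 1 M) above the separated molecules at ωB97M-V/def2-TZVP//B3LYP-D3(BJ)/def2-SVP in the gas phase proved 7.3 kcal/mol too low.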